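Start with the rings. Each molecule here has a benzene ring carrying a pair of methoxy groups, joined by a single bond to the nitrogen of a five-membered ring, and that five-membered ring is fused to a six-membered ring. First drawing: `COc1c[c:3]([c:1]([cH:6]c1)-[n:5]1[c:10]2c(s[c:2]1=[O:9])c(=O)[nH]c([n:7]2)C)[O:8]C`, molecule A. Its five-membered ring runs through N5, the carbonyl carbon C2, a sulfur and two fusion carbons, one of them C10; the six-membered partner holds N7, bonded to C10, plus a ring nitrogen bearing hydrogen, a carbonyl group and a methyl group. Second drawing: `c1c(c[c:13](OC)[c:14](-[n:15]2[c:18]3[n:11]cccc3[nH][c:12]2=O)[cH:17]1)OC`, molecule B. Its five-membered ring runs through N15, the carbonyl carbon C12, a nitrogen bearing hydrogen and two fusion carbons, one of them C18; the six-membered partner is a pyridine ring with N11 bonded to C18.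

The step, each time, is a rotation about the bond that joins two aromatic rings, by way of the flat form. In both drawings one methoxy group sits beside the bond between the rings and the other sits opposite that bond, across the benzene ring. The neural network potential OrbMol v2 yielded structures and energies. Alike at the moving part: a ring nitrogen bonded to a benzene carbon, N5-C1 and N15-C14, and a second ring nitrogen one atom along on the fused side, N7 and N11. Different there: C2 is bonded to sulfur, where C12 is bonded to a nitrogen bearing hydrogen.

Edge by edge, then, starting with the first drawing. Next to the axis of molecule A, C2 bears a carbonyl oxygen, C10 belongs to a fused ring, C6 bears a hydrogen and C3 bears a methoxy group. Going through the plane brings C10 of molecule A past C6 and C2 past C3. The potential imitates ωB97M-V/def2-TZVPD. Those passing pairs are what to watch in the geometry. The twist of one ring against the other of molecule A reads 6° at the top, against about 85° at the outset and about 80° at the finish. Where C10 of molecule A passes C6, the nearest approach is N7···H6 at 2.04 Å. On the edge where C2 of molecule A faces C3, the closest contact at the top is O9···O8 at 2.45 Å. The bond being turned and the angle beside it go on the list too. N5-C1 of molecule A moves from 1.43 Å through 1.46 Å at the top to 1.43 Å. At the top the angle N5-C1-C6 of molecule A comes to 119°; it is 121° at the outset and 121° at the finish. The scale is gas-phase electronic energy, from the starting form. The calculation returns a 26.2 kcal/mol barrier for molecule A. One starting conformer of each molecule was followed. The end of molecule A lies at 0.0 kcal/mol against the start, which counts as level. A single saddle point was computed per molecule, and others may exist.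

On to the second drawing, with the same checklist. Of the four atoms beside the axis of molecule B, C18 belongs to a fused ring, C12 bears a carbonyl oxygen, C13 bears a methoxy group and C17 bears a hydrogen. In the flat form of molecule B C18 lines up with C17, and C12 with C13. The twist about N15-C14 of molecule B reads 1° at the top, against about 75° at the outset and about 75° at the finish. Where C18 of molecule B passes C17, the nearest approach is N11···H17 at 1.97 Å. The same procedure gives an 18.4 kcal/mol barrier for molecule B. End minus start of molecule B is 0.1 kcal/mol, too little to call one the lower. The barrier of molecule A is 7.8 kcal/mol higher than that of molecule B. Going back to the drawings, molecule A alone carries a sulfur at C2 and a carbonyl and a methyl group on its fused ring. The molecules differ in more than the groups next to the axis.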